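Picture yourself in the forecaster's seat, with nothing but two drawings. The forecaster thought at once of a rearrangement in which six atoms take part in a single event. Here is the reactant, `CC[C@@H:8]([CH:5]=[CH2:4])[O:2][C:9](C)=[CH2:1]`, and here is what it becomes, `CC/[CH:8]=[CH:5]/[CH2:4][CH2:1][C:9](C)=[O:2]`. Read the labels with me. O2 is joined on one side to C8, the carbon that bears the ethyl group and the vinyl group, and on the other side to C9, which bears a methyl group and the methylene end C1. In the product, C1-C4 is a new bond and O2-C8 is lost. Around them, C9-O2 rises to a double bond, C8-C5 rises to a double bond, C1-C9 drops to a single bond and C5-C4 drops to a single bond. The reacting atoms form a ring of six atoms at the transition state, and its shape is a chair.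

What did the forecaster make of the two alkyl groups? It reasoned that the methyl group on C9 would help that carbon carry positive or radical-like character, and that the ethyl group on C8 would do the same for the carbon that gives up oxygen. The forecaster concluded that both groups should push the saddle point toward a somewhat dissociative arrangement. It expected the carbon-oxygen bond to be clearly stretched there, and it expected the new carbon-carbon contact to be the longer of the two distances. For the barrier, the forecaster judged the parent rearrangement to be moderately demanding, and it thought that the two alkyl groups would ease it somewhat. With breaking advanced and making behind, the forecaster expected a transition state that would be central on the path.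

Now to the optimised saddle point, one distance at a time. How long is the new contact? You find C1-C4 measuring 2.36 Å at the transition state, on its way to C1-C4 measuring 1.54 Å at the product end of the path. The blind forecast of 2.25 Å for C1-C4 at the transition state was 0.11 Å too short, which counts as a hit. And the bond to oxygen? It starts as O2-C8 measuring 1.43 Å at the reactant end of the path, and the saddle point has O2-C8 measuring 1.92 Å at the transition state. On this second distance, the forecast of 2.00 Å for O2-C8 was 0.08 Å too long, which counts as a hit.

Lengths are one way of looking; bond orders are another. A word on conventions: charges are IAO charges and bond orders are Wiberg bond orders in the IAO basis, at B3LYP-D3(BJ)/def2-SVP. In the computed structure you meet C1-C4 with a bond order of 0.30 at the transition state and O2-C8 with a bond order of 0.43. The four bonds around them appear as C9-O2 with a bond order of 1.35, C8-C5 with a bond order of 1.34 and C1-C9 with a bond order of 1.50, with C5-C4 with a bond order of 1.57 closing the ring. How far along is each of the two key bonds? C1-C4 stands at 31% of its change in bond order, and O2-C8 stands at 54% of its change in bond order. On average the two forming and breaking bonds stand at 42% of their change in bond order. As to where the saddle point lies on the path, the blind forecast that the transition state would be central holds: the saddle point is central.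

That leaves the energies, and you need to know how they are counted: unless something else is named, an energy here is an electronic energy with zero-point energy at ωB97M-V/def2-TZVP on geometries from B3LYP-D3(BJ)/def2-SVP in the gas phase, and a barrier is counted from the reactant at its lowest located minimum. What does the whole step return? The calculation finds a reaction energy in electronic energy with zero-point energy between the separate, relaxed molecules of the two sides at ωB97M-V/def2-TZVP//B3LYP-D3(BJ)/def2-SVP in the gas phase that comes to -19.1 kcal/mol. How high is the climb? The other functionals give a 25.5 kcal/mol barrier in electronic energy with zero-point energy above the reactant at its lowest located minimum at PBE0-D3(BJ)/def2-TZVP//B3LYP-D3(BJ)/def2-SVP in the gas phase and a 30.4 kcal/mol barrier in electronic energy with zero-point energy above the reactant at its lowest located minimum at M06-2X/def2-TZVP//B3LYP-D3(BJ)/def2-SVP in the gas phase. The reference value is a 29.7 kcal/mol barrier in electronic energy with zero-point energy above the reactant at its lowest located minimum at ωB97M-V/def2-TZVP//B3LYP-D3(BJ)/def2-SVP in the gas phase. The blind forecast of 26.0 kcal/mol for the barrier in electronic energy with zero-point energy above the reactant at its lowest located minimum at ωB97M-V/def2-TZVP//B3LYP-D3(BJ)/def2-SVP in the gas phase was 3.7 kcal/mol too low.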